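`CC(C)(C)c1ccc2[c:6]([C:2](=[O:7])[O-:5])[n:8][o:10][c:9]2c1`

Start with what is drawn. On the five-membered isoxazole ring, C6 carries the carboxylate group, whose carbon is C2 and whose oxygens are O5 and O7; the formal negative charge stands on O5. Next to C6 sits N8, and N8 is bound to O10. O10 is attached to C9, a carbon of the fused benzene ring. The tert-butyl group hangs on that benzene ring, with one ring carbon between its point of attachment and C9.

Written out, the step is `CC(C)(C)c1ccc2[c:6]([C:2](=[O:7])[O-:5])[n:8][o:10][c:9]2c1>>CC(C)(C)c1ccc([C:6]#[N:8])[c:9]([O-:10])c1.[C:2](=[O:7])=[O:5]`.

The step drawn here, read from left to right, is a Kemp decarboxylation, in which a 1,2-benzisoxazole-3-carboxylate loses carbon dioxide in one step as the N-O bond breaks.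

Two bonds break as drawn, C2-C6 and N8-O10. On the product side, C6 and N8 share the triple bond of the cyano group, O10 carries the negative charge on C9, and C2 leaves with O5 and O7 as carbon dioxide.

What should the structures alone suggest? The forecaster pictured the electron pair left on C6 moving into C6-N8 as N8-O10 opens. It reasoned that a polar non-protic medium would favour the charge-delocalized transition state over the tight carboxylate. It expected the tert-butyl group to raise the barrier slightly as a mild and remote donor. The forecaster argued that a weak nitrogen-oxygen bond would be traded for a nitrile triple bond and a delocalized phenolate. Carbon dioxide should leave as a very stable small molecule. The negative charge should move from a localized carboxylate to an oxygen conjugated with the benzene ring and the cyano group. The forecaster concluded that the reaction should run downhill even in electronic energy alone.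

How high is the climb, then? Unless something else is named, an energy here is an electronic energy at ωB97M-V/def2-TZVP on geometries from B3LYP-D3(BJ)/ma-def2-SVP (with p functions on hydrogen) in a conductor-like polarizable continuum model of acetonitrile, and a barrier is counted from the minimum at the reactant end of the path; the geometries were optimised in that medium too.

The calculation finds a barrier in electronic energy above the minimum at the reactant end of the path at ωB97M-V/def2-TZVP//B3LYP-D3(BJ)/ma-def2-SVP (with p functions on hydrogen) in a conductor-like polarizable continuum model of acetonitrile that comes to 28.9 kcal/mol.

The blind forecast of 19.0 kcal/mol for the barrier in electronic energy above the minimum at the reactant end of the path at ωB97M-V/def2-TZVP//B3LYP-D3(BJ)/ma-def2-SVP (with p functions on hydrogen) in a conductor-like polarizable continuum model of acetonitrile was 9.9 kcal/mol too low.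

Note for later: every rung below uses one saddle point and one reactant minimum, counted in a different kind of energy.

The first rung brings in zero-point energy, and there the step shows a barrier in electronic energy with zero-point energy above the minimum at the reactant end of the path at ωB97M-V/def2-TZVP//B3LYP-D3(BJ)/ma-def2-SVP (with p functions on hydrogen) in a conductor-like polarizable continuum model of acetonitrile that comes to 25.9 kcal/mol.

Then comes the heat taken up at constant pressure in going from the reactant to the saddle point, with zero-point and thermal motion included.

The next rung holds a barrier in enthalpy above the minimum at the reactant end of the path at ωB97M-V/def2-TZVP//B3LYP-D3(BJ)/ma-def2-SVP (with p functions on hydrogen) in a conductor-like polarizable continuum model of acetonitrile that comes to 26.4 kcal/mol.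

Free energy comes after that, starting from the harmonic treatment, with a barrier in free energy (harmonic, 1 atm) above the minimum at the reactant end of the path at ωB97M-V/def2-TZVP//B3LYP-D3(BJ)/ma-def2-SVP (with p functions on hydrogen) in a conductor-like polarizable continuum model of acetonitrile that comes to 25.6 kcal/mol.

Seen as a correction on its own, going from electronic energy to free energy (harmonic, 1 atm) at B3LYP-D3(BJ)/ma-def2-SVP (with p functions on hydrogen) in a conductor-like polarizable continuum model of acetonitrile lowers the barrier, counted from the minimum at the reactant end of the path, by 3.3 kcal/mol.

Treating the low modes after Grimme yields a barrier in free energy (low modes after Grimme, 1 atm) above the minimum at the reactant end of the path at ωB97M-V/def2-TZVP//B3LYP-D3(BJ)/ma-def2-SVP (with p functions on hydrogen) in a conductor-like polarizable continuum model of acetonitrile that comes to 25.5 kcal/mol.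

The standard state is the last thing on the ladder, and the harmonic route there has a barrier in free energy (harmonic, 1 M) above the minimum at the reactant end of the path at ωB97M-V/def2-TZVP//B3LYP-D3(BJ)/ma-def2-SVP (with p functions on hydrogen) in a conductor-like polarizable continuum model of acetonitrile that comes to 25.6 kcal/mol.

The Grimme route at that standard state has a barrier in free energy (low modes after Grimme, 1 M) above the minimum at the reactant end of the path at ωB97M-V/def2-TZVP//B3LYP-D3(BJ)/ma-def2-SVP (with p functions on hydrogen) in a conductor-like polarizable continuum model of acetonitrile that comes to 25.5 kcal/mol.

That leaves the far end of the path, with the phenolate and carbon dioxide.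

The step shows a reaction energy in electronic energy between the minima at the two ends of the path at B3LYP-D3(BJ)/ma-def2-SVP (with p functions on hydrogen) in a conductor-like polarizable continuum model of acetonitrile that comes to -22.0 kcal/mol.

It also shows a reaction energy in electronic energy between the minima at the two ends of the path at ωB97M-V/def2-TZVP//B3LYP-D3(BJ)/ma-def2-SVP (with p functions on hydrogen) in a conductor-like polarizable continuum model of acetonitrile that comes to -23.8 kcal/mol.

The blind forecast of -40.0 kcal/mol for the reaction energy in electronic energy between the minima at the two ends of the path at ωB97M-V/def2-TZVP//B3LYP-D3(BJ)/ma-def2-SVP (with p functions on hydrogen) in a conductor-like polarizable continuum model of acetonitrile was 16.2 kcal/mol too low.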